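`O=[C:9]=[CH:4]Cl.FC(F)(F)[CH:1]=[O:5]>>O=[C:9]1[C@H:4](Cl)[C@H:1](C(F)(F)F)[O:5]1`

`O=[C:9]=[CH:4]Cl.CC(C)[CH:1]=[O:5]>>CC(C)[C@H:1]1[C@@H:4](Cl)[C:9](=O)[O:5]1`

As drawn, from left to right, either reaction is a [2+2] cycloaddition of a ketene with a carbonyl compound to a beta-lactone.

The single change between the two structures lies on the aldehyde: the trifluoromethyl member carries a trifluoromethyl group on C1, and the isopropyl member carries an isopropyl group in that position. The other partner in both reactions is chloroketene, in which the central carbon C9 is double-bonded to its oxygen and to C4, and C4 bears one chlorine and one hydrogen. In each aldehyde, C1 is the carbonyl carbon, double-bonded to O5 and bearing one hydrogen besides the varied group. Two bonds form in each reaction: C4-C1 joins the terminal ketene carbon to the aldehyde carbon, and C9-O5 joins the central ketene carbon to the aldehyde oxygen. C4-C9 drops to a single bond, and C1-O5 drops to a single bond. The varied group stands directly on a reacting atom, C1, which is bonded to C4 and O5 in the product. Each product is a four-membered ring of three carbons and one oxygen. In that ring, C9 retains its carbonyl oxygen, and C4 holds the chlorine.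

Both members' barriers are counted from the separated molecules; which barrier is the lower is said only for gaps over 1.0 kcal/mol; every barrier below is an electronic energy in the gas phase; each structure is the one optimised at B3LYP-D3(BJ)/def2-SVP, whatever the level of its energy. The barriers at B3LYP/def2-SVP are 17.8 kcal/mol for the trifluoromethyl member and 19.2 kcal/mol for the isopropyl member; the trifluoromethyl member's is the lower by 1.4 kcal/mol. At B3LYP-D3(BJ)/def2-SVP the calculation gives 12.4 kcal/mol for the trifluoromethyl member and 13.3 kcal/mol for the isopropyl member; with 0.9 kcal/mol between the two, the barriers are too close to call. From B3LYP/def2-SVP to B3LYP-D3(BJ)/def2-SVP the trifluoromethyl member's barrier moves by -5.4 kcal/mol and the isopropyl member's by -5.9 kcal/mol; with its sign, as the isopropyl member's barrier less the trifluoromethyl member's, the gap reads +1.4 kcal/mol and then +0.9 kcal/mol: a move of 0.5 kcal/mol. Among 461 counted pairs that 357 reactions of the class form, a barrier's move has a median size of 5.6 kcal/mol, a gap's move one of 0.7 kcal/mol, and eight of ten gaps move by no more than 1.4 kcal/mol; 356 of the pairs have a gap that is called at B3LYP/def2-SVP: at B3LYP-D3(BJ)/def2-SVP the order is kept in 318 of these, turned round in 1 and too close to call in 37; this pair is among those counted. If a further pair of this class is in question, the gap at B3LYP/def2-SVP carries over to B3LYP-D3(BJ)/def2-SVP as it is, within 1.4 kcal/mol in eight cases of ten; a barrier by itself moves by 5.6 kcal/mol in the median, at least twice as far as a gap (0.7 kcal/mol); what is counted is what the change of level does to a pair's gap, not the error of either level. This pair's gap moves by 0.5 kcal/mol, within the allowance of 1.4 kcal/mol; the order of the two is called at B3LYP/def2-SVP and too close to call at B3LYP-D3(BJ)/def2-SVP.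

How often such an estimate holds was counted on some computed cases of the class; for further cases it may hold less often.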